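In the reactant `[H]/N=[CH:5]\[C:6](C)(O)[C:9](N)=[C:8]=C`, the carbon C6 carries four different partners: a methyl group, a hydroxyl group, the imine carbon C5 and the carbon C9. C9 bears an amino group and is the inner end of an allene whose central carbon is C8; beyond C8 lies a terminal methylene. C5 holds one hydrogen and is doubly bonded to a nitrogen that carries a hydrogen of its own. In the product `[H]/N=[CH:5]\[C:8](=C)/[C:9](N)=[C:6](\C)O`, the imine carbon is found on C8, and C6, still with its methyl and hydroxyl groups, is doubly bonded to C9.

Reading the two drawings against each other gives the bond changes. C6-C5 breaks and C8-C5 forms, so the imine group moves from one neighbour of C9 to the other. C9-C6 rises to a double bond, and C9-C8 drops to a single bond, while the terminal methylene stays doubly bonded to C8. At the saddle point the reacting atoms C5, C6, C9 and C8 form a ring of four atoms.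

How high is the barrier for this migration, and how does the number depend on the level named with it? The saddle point and the minima on both sides of it were optimised at a single level, and every other level enters as a single point on those geometries. For what comes next, the level is B3LYP-D3(BJ)/def2-SVP in the gas phase and the energies are given in electronic energy, unless something else is named; a barrier is counted from the minimum at the reactant end of the path.

For the climb from the reactant minimum to the four-membered saddle point, on the geometries optimised at B3LYP-D3(BJ)/def2-SVP, the saddle point's and those of the minima on both sides, the barrier in electronic energy above the minimum at the reactant end of the path in the gas phase comes to 50.2 kcal/mol at B3LYP-D3(BJ)/def2-SVP, 50.7 kcal/mol at B3LYP/def2-SVP, 52.6 kcal/mol at M06-2X/def2-TZVP and 51.7 kcal/mol at ωB97M-V/def2-TZVP.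

The energy of the step itself is a separate matter. The geometry's own level yields a reaction energy of -22.9 kcal/mol in electronic energy between the minima at the two ends of the path at B3LYP-D3(BJ)/def2-SVP in the gas phase. With the dispersion term left out, the calculation finds a reaction energy of -22.5 kcal/mol in electronic energy between the minima at the two ends of the path at B3LYP/def2-SVP//B3LYP-D3(BJ)/def2-SVP in the gas phase. The third level in the series has a reaction energy of -20.0 kcal/mol in electronic energy between the minima at the two ends of the path at M06-2X/def2-TZVP//B3LYP-D3(BJ)/def2-SVP in the gas phase. The fourth returns a reaction energy of -20.4 kcal/mol in electronic energy between the minima at the two ends of the path at ωB97M-V/def2-TZVP//B3LYP-D3(BJ)/def2-SVP in the gas phase.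

What remains are the shifts of the barrier against the geometry's own level, taken in the same order. As for the dispersion term, at B3LYP-D3(BJ)/def2-SVP, in electronic energy, the D3(BJ) dispersion term moves the barrier, counted from the minimum at the reactant end of the path, by 0.5 kcal/mol, which counts as about the same. Set against B3LYP-D3(BJ)/def2-SVP, M06-2X/def2-TZVP//B3LYP-D3(BJ)/def2-SVP raises the barrier, counted from the minimum at the reactant end of the path, by 2.5 kcal/mol, both in electronic energy in the gas phase. Set against B3LYP-D3(BJ)/def2-SVP, ωB97M-V/def2-TZVP//B3LYP-D3(BJ)/def2-SVP raises the barrier, counted from the minimum at the reactant end of the path, by 1.5 kcal/mol, both in electronic energy in the gas phase.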